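The forecaster had the drawn structures, the bonds that change and the question. It had no number from the calculation: orbitals, charges and the saddle point itself stayed out of its sight. What lay in front of it was this reaction: `C/[N+:3]([CH2-:8])=[CH:5]/[C:2](C)=O.C/[CH:4]=[CH:1]/[N+](=O)[O-]>>C[N:3]1[CH2:8][C@@H:1]([N+](=O)[O-])[C@H:4](C)[C@@H:5]1[C:2](C)=O`. As drawn, from left to right, this step is a 1,3-dipolar cycloaddition of an azomethine ylide to an alkene. Partner A is `[CH2-:8]/[N+:3](C)=[CH:5]\[C:2](C)=O`, which bears C2, N3, C5 and C8, and partner B is `C/[CH:4]=[CH:1]/[N+](=O)[O-]`, which bears C1 and C4.

On partner A the nitrogen N3 carries a methyl group and is bonded to a methylene end, C8, and to C5, the carbon with the acetyl group, whose carbonyl carbon is C2. On partner B the double bond joins C4, which carries a methyl group, to C1, which carries the nitro group. Two bonds form, C5-C4 and C8-C1. The product is a five-membered ring with one nitrogen, and that nitrogen no longer bears a formal charge. That much any chemist reads straight off the drawing.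

The forecaster thought of partner A as the electron-rich molecule and of partner B as strongly electron-poor. It reasoned that C8 would be the most nucleophilic end of partner A, because the acetyl group on C5 should pull density toward its oxygen, but that ranking is probably mistaken, as in such an ylide the enolate-like C5 is usually the more nucleophilic end. The forecaster judged C4 to be the more electrophilic carbon of partner B. From its ranking of the ends, the forecaster concluded that the pairing drawn here would be a less than ideal charge match and would cost some energy. The forecaster reasoned that bringing two molecules together should add further to the free energy barrier. C8-C1 was expected to be the shorter forming bond at the saddle point, since C8, by the forecaster's ranking, should be the better donor and C1 should have room. C5-C4 was expected to be the longer one, since it should join the carbon with the acetyl group to the carbon with the methyl group. Partner A should be very reactive and partner B strongly activated, so both forming bonds should still be long at the saddle point and the two molecules should keep their starting shapes. The forecaster concluded that the saddle point would come early.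

Now to the calculation. Unless something else is named, an energy here is a free energy (low modes after Grimme, 1 M) at ωB97M-V/def2-TZVP on geometries from B3LYP-D3(BJ)/def2-SVP in the gas phase and a barrier is counted from the separated molecules. How high is the climb? Level after level on the same structures (the saddle point and the minima on both sides, from B3LYP-D3(BJ)/def2-SVP), the barrier in free energy (low modes after Grimme, 1 M) above the separated molecules in the gas phase reads 7.7 kcal/mol at B3LYP-D3(BJ)/def2-SVP, 18.9 kcal/mol at B3LYP/6-31G(d), 7.0 kcal/mol at M06-2X/6-31G(d), 12.0 kcal/mol at ωB97X-D/6-311+G(d,p) and 12.4 kcal/mol at ωB97M-V/def2-TZVP. The blind forecast of 16.0 kcal/mol for the barrier in free energy (low modes after Grimme, 1 M) above the separated molecules at ωB97M-V/def2-TZVP//B3LYP-D3(BJ)/def2-SVP in the gas phase came out 3.6 kcal/mol too high.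

Beyond the saddle point lies the ring, and its formation comes with a -38.7 kcal/mol reaction energy at ωB97M-V/def2-TZVP//B3LYP-D3(BJ)/def2-SVP in the gas phase, in free energy (low modes after Grimme, 1 M), between the separate, relaxed molecules of the two sides.

What do the two molecules pay on the way up? Each has to be bent into its saddle-point shape: the electronic distortion energy of partner A at B3LYP-D3(BJ)/def2-SVP in the gas phase, 10.9 kcal/mol, and that of partner B, 11.2 kcal/mol, are about the same. Against that stands an electronic interaction energy of -28.7 kcal/mol between the two distorted partners at the transition state at B3LYP-D3(BJ)/def2-SVP in the gas phase.

Next, the frontier orbitals. Partner A brings the HOMO of partner A at -5.2 eV at B3LYP-D3(BJ)/def2-SVP and the LUMO of partner A at -1.3 eV at B3LYP-D3(BJ)/def2-SVP. Partner B brings the HOMO of partner B at -8.0 eV at B3LYP-D3(BJ)/def2-SVP and the LUMO of partner B at -2.4 eV at B3LYP-D3(BJ)/def2-SVP. The gap from the HOMO of partner B to the LUMO of partner A at B3LYP-D3(BJ)/def2-SVP, 6.7 eV, is larger than the gap from the HOMO of partner A to the LUMO of partner B at B3LYP-D3(BJ)/def2-SVP, 2.8 eV.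

The bond orders are of Wiberg's kind, in the IAO basis and the charges are IAO charges, at B3LYP-D3(BJ)/def2-SVP. Charge moves between the two molecules on the way up: partner A has given up 0.23 e of charge at the transition state, and partner B has taken up 0.23 e of charge at the transition state.

Now the saddle point itself, which has a single imaginary frequency of 331i cm-1. The path runs in one stage, and along the path C5-C4 and C8-C1 change together.

Take the new bonds one at a time. The finished ring has a C5-C4 distance of 1.55 Å at the product end of the path. The optimised saddle point has a C5-C4 distance of 2.30 Å at the transition state. The forecast of 2.45 Å for C5-C4 came out 0.15 Å too long, which counts as a hit.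

The other new bond is next. The finished ring has a C8-C1 distance of 1.55 Å at the product end of the path. At the saddle point the structure shows a C8-C1 distance of 2.31 Å at the transition state. The forecast of 2.20 Å for C8-C1 came out 0.11 Å too short, which counts as a hit.

How far have the bonds come in electronic terms? The computed structure carries a bond order of 0.35 for C5-C4 and a bond order of 0.28 for C8-C1. C5-C4 has made 34% of its change in bond order, and C8-C1 has made 27% of its change in bond order. The bonds around them stand at a bond order of 1.44 for C4-C1, a bond order of 1.12 for C5-C2 and a bond order of 1.42 for C8-N3. The pair of new bonds has a synchronicity of 0.88 at the transition state. On average the two forming bonds stand at 31% of their change in bond order at the transition state. The blind forecast that the transition state would be early holds: the saddle point is early.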